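Which bonds are made and broken in `CC[N:1]=[N+:4]=[N-:9].Fc1cccc([C:5]#[CH:8])c1>>CC[n:1]1[n:4][n:9][c:5](-c2cccc(F)c2)[cH:8]1`, and how far, and which way, is its reaction energy corrected? As drawn, from left to right, this step is a 1,3-dipolar cycloaddition of an azide to an alkyne. Two bonds form, N1-C8 and N9-C5, and no pair of bonded atoms is parted outright. The left side holds two molecules. One is ethyl azide, `CC[N:1]=[N+:4]=[N-:9]`, a chain of three nitrogens in the order N1, N4, N9, with a positive formal charge on N4 and a negative formal charge on N9. The other is `[CH:8]#[C:5]c1cccc(F)c1`, a terminal alkyne whose triple bond joins C5 and C8, on a benzene ring with a fluorine meta to the alkyne. The right side holds one molecule, `CC[n:1]1[cH:8][c:5](-c2cccc(F)c2)[n:9][n:4]1`, a triazole with no formal charges, whose five ring atoms run N1, N4, N9, C5, C8. N1-N4 drops to a single bond. C8-C5 drops to a double bond. The ethyl group stands on N1, which bonds to C8, the alkyne carbon that bears hydrogen. The fluorophenyl group stands on C5, which bonds to the terminal azide nitrogen N9. A single level serves throughout, B3LYP-D3(BJ)/def2-SVP in the gas phase, for geometries and harmonic frequencies too; in this class two molecules become one; for both reaction energies the reactant side's energy is taken off the product side's: a difference between the separate, relaxed molecules of the two sides. A correction of +4.9 kcal/mol leads from this step's reaction energy of -76.5 kcal/mol in electronic energy to -71.6 kcal/mol with zero-point energy. Zero-point energy is what vibrations hold even at absolute zero; where two molecules join, part of their translation and rotation turns into new vibrations, which add to the product side's zero-point energy. Across all classes, over 22,029 computed steps in which two molecules become one (none larger than 28 non-hydrogen atoms), the corrections centre on a median of +4.5 kcal/mol, with four in five between +3.4 kcal/mol and +5.6 kcal/mol; for a step whose class is not counted, that gives: electronic reaction energy plus 4.5 kcal/mol, margin 1.1 kcal/mol. That count is mostly of cycloadditions, though, and a whole class of any kind can lie outside its margin. Counting this class alone, 427 steps give a median correction of +4.9 kcal/mol, four in five between +4.3 kcal/mol and +5.3 kcal/mol; this step lies inside that range. The class's rule gives a further step's reaction energy with zero-point energy as its electronic reaction energy plus 4.9 kcal/mol, give or take 0.6 kcal/mol, that range's farthest reach from its median; both margins are on the correction between the two kinds of energy, neither on the level's own error. For this step the count of molecules alone leads to -72.0 kcal/mol, the calculation to -71.6 kcal/mol: a gap of 0.4 kcal/mol, inside the count's margin of 1.1 kcal/mol. With the class's median, -76.5 kcal/mol plus 4.9 kcal/mol, the estimate for this step, -71.6 kcal/mol, meets the computed value to the tenth; here the class's rule comes nearer.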